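The question is which bonds have to be made and broken in `O=[C:6]=[CH:4]C(F)(F)F.CC(C)(C)OC[CH:9]=[O:1]>>CC(C)(C)OC[C@@H:9]1[C@@H:4](C(F)(F)F)[C:6](=O)[O:1]1`, and what barrier the calculation finds for that change. The step drawn here, read from left to right, is a [2+2] cycloaddition of a ketene with a carbonyl compound to a beta-lactone.

Two bonds have to be made: C4-C9 forms and C6-O1 forms. No bond breaks outright, yet C4-C6 drops to a single bond and C9-O1 drops to a single bond.

The ketene `O=[C:6]=[CH:4]C(F)(F)F` has its two cumulated double bonds running from an unlabelled oxygen through C6 to C4. C6 is bonded to that oxygen and to C4 and carries no hydrogen. C4 carries one hydrogen and a trifluoromethyl group. The aldehyde `CC(C)(C)OC[CH:9]=[O:1]` has its carbonyl group at C9 and O1. C9 carries one hydrogen and a methylene group, and that methylene carbon is joined through an ether oxygen to a tert-butyl group. O1 is bonded to C9 alone.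

The two molecules therefore join at two places: C4 of the ketene bonds to the carbonyl carbon C9, and C6 of the ketene bonds to the carbonyl oxygen O1. No bond inside the trifluoromethyl group or the tert-butyl ether chain changes. Every atom of both reactants stays in the product, and nothing leaves.

New in `CC(C)(C)OC[C@H:9]1[O:1][C:6](=O)[C@@H:4]1C(F)(F)F` is a four-membered ring, with C4, C6, O1 and C9 in that order around it. C6 now bears O1 and its unlabelled oxygen, which remains a carbonyl oxygen outside the ring. C4 bears its hydrogen and the trifluoromethyl group, C9 its hydrogen and the tert-butoxymethyl chain, and these two ring carbons are drawn with defined configuration.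

Barriers from the separated molecules, in electronic energy, in the gas phase, on geometries optimised at B3LYP-D3(BJ)/def2-SVP. This step's barrier reads 19.0 kcal/mol at B3LYP-D3(BJ)/def2-SVP and 22.1 kcal/mol at B3LYP-D3(BJ)/def2-TZVP, a move by +3.1 kcal/mol. Of its class 357 steps are computed alike: for them that move has a median of +3.0 kcal/mol, and eight of ten lie between +2.2 kcal/mol and +4.1 kcal/mol: this step lies inside that span. For a next step of this class computed alike: add the class's median to the barrier at B3LYP-D3(BJ)/def2-SVP and allow for 1.1 kcal/mol: so near the sum came to the barrier at B3LYP-D3(BJ)/def2-TZVP in eight of ten or more of these steps. For this step too the sum came within the allowance: 22.0 kcal/mol, 0.1 kcal/mol from its barrier at B3LYP-D3(BJ)/def2-TZVP.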